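Start with what is drawn. The diene `[CH2:6]=[CH:5]/[CH:1]=[CH:7]/C` carries a methyl group on its terminus C7, while its other terminus C6 is a plain methylene end. The alkene `C/[CH:3]=[CH:2]/[N+](=O)[O-]` carries the nitro group on C2 and a methyl group on C3. C6-C2 forms and C7-C3 forms, so a ring closes, and in the product `C[C@H:3]1[C@H:7](C)[CH:1]=[CH:5][CH2:6][C@@H:2]1[N+](=O)[O-]` the two methyl groups sit on neighbouring ring carbons, with the nitro group on the carbon next to them. C5-C1 rises to a double bond, while C6-C5, C1-C7 and C3-C2 drop to single bonds.

The forecaster reasoned that the nitro group should make the alkene a willing partner for a methyl-substituted diene. It reasoned that joining the two methyl-bearing carbons would pair the partners in the poorer electronic sense, and that the neighbouring methyl groups would add to the cost. For the reaction energy the forecaster argued that trading two pi bonds for two sigma bonds should release much energy, and it thought that the vicinal methyl groups and the lost conjugation of the nitro group would take something back.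

Now to the numbers, with the convention once: energies are given in electronic energy at ωB97M-V/def2-TZVP//B3LYP-D3(BJ)/def2-SVP in the gas phase, unless something else is named, and a barrier is counted from the separated molecules. For the endo saddle point the calculation finds a barrier in electronic energy above the separated molecules at ωB97M-V/def2-TZVP//B3LYP-D3(BJ)/def2-SVP in the gas phase that comes to 18.3 kcal/mol. The blind forecast of 19.0 kcal/mol for the barrier in electronic energy above the separated molecules at ωB97M-V/def2-TZVP//B3LYP-D3(BJ)/def2-SVP in the gas phase was 0.7 kcal/mol too high, which counts as a hit. The other side of the step shows a reaction energy in electronic energy between the separate, relaxed molecules of the two sides at ωB97M-V/def2-TZVP//B3LYP-D3(BJ)/def2-SVP in the gas phase that comes to -47.0 kcal/mol. On that quantity, the blind forecast of -35.0 kcal/mol for the reaction energy in electronic energy between the separate, relaxed molecules of the two sides at ωB97M-V/def2-TZVP//B3LYP-D3(BJ)/def2-SVP in the gas phase was 12.0 kcal/mol too high.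

That barrier is only one way to quote this saddle point. Take the kind of energy, one correction at a time. Going from electronic energy to electronic energy with zero-point energy at B3LYP-D3(BJ)/def2-SVP in the gas phase raises the barrier, counted from the separated molecules, by 2.2 kcal/mol. Going from electronic energy to enthalpy at B3LYP-D3(BJ)/def2-SVP in the gas phase raises the barrier, counted from the separated molecules, by 1.1 kcal/mol. Next in line, going from electronic energy to free energy (harmonic, 1 atm) at B3LYP-D3(BJ)/def2-SVP in the gas phase raises the barrier, counted from the separated molecules, by 16.0 kcal/mol. The standard state names the pressure or concentration at which every species is counted. With the low modes treated after Grimme and the molar standard state, the same saddle point has a barrier in free energy (low modes after Grimme, 1 M) above the separated molecules at ωB97M-V/def2-TZVP//B3LYP-D3(BJ)/def2-SVP in the gas phase that comes to 32.6 kcal/mol.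

The remaining question is where the count starts. The two partners can form a complex on their way in, and from there the result is a barrier in electronic energy above the complex of the two partners at ωB97M-V/def2-TZVP//B3LYP-D3(BJ)/def2-SVP in the gas phase that comes to 20.1 kcal/mol.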